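The 3-fluorophenyl member: `C[BH-:7](C)[N+:8](c1cccc(F)c1)=[CH2:9]>>C[B:7](C)[N:8](c1cccc(F)c1)[CH3:9]`. The acetoxymethyl member: `CC(=O)OC[N+:8]([BH-:7](C)C)=[CH2:9]>>CC(=O)OC[N:8]([B:7](C)C)[CH3:9]`. Taken from left to right as drawn, each of the two reactions is a hydride shift from boron to carbon in the Lewis adduct of a borane and an imine.

The single change between the two structures is the group on N8: the 3-fluorophenyl member carries a 3-fluorophenyl ring there, the acetoxymethyl member an acetoxymethyl group. On the left-hand side of each reaction stands an adduct with two formal charges: N8 is positive and doubly bonded to the methylene carbon C9, and B7, negative, bears H7 and two methyl groups and is bonded to N8. On the right-hand side stands an uncharged molecule in which B7 has three bonds, to the two methyl groups and to N8, and C9 is a methyl group on N8. In both members the right-hand side has the H7-C9 bond, which the left-hand side lacks; the B7-H7 bond is gone, and C9-N8 drops to a single bond. The changed group is bonded directly to N8 on both sides, an atom whose bonds change. In the 3-fluorophenyl member a ring carbon makes that attachment, with the fluorine at the meta position of the ring; in the acetoxymethyl member a methylene carbon makes it, and that carbon bears the oxygen of the acetate.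

The same structures, those optimised at B3LYP-D3(BJ)/def2-SVP, are used at both levels; either member's reaction energy is a difference between the reactant and the product, each at its lowest located minimum: right-hand side less left-hand side; the reaction energies compared are electronic ones, for the gas phase; two reaction energies within 1.0 kcal/mol of each other are too close to call; otherwise the more negative one is named as the lower. At B3LYP/def2-SVP the reaction energy of the 3-fluorophenyl member is -38.6 kcal/mol and that of the acetoxymethyl member -40.2 kcal/mol; the difference comes to 1.6 kcal/mol, and the lower value belongs to the acetoxymethyl member. For the reaction energy at B3LYP-D3(BJ)/def2-SVP the calculation returns -38.0 kcal/mol for the 3-fluorophenyl member and -39.8 kcal/mol for the acetoxymethyl member; the difference comes to 1.8 kcal/mol, and the lower value belongs to the acetoxymethyl member. Subtracting the 3-fluorophenyl member's reaction energy from the acetoxymethyl member's gives the energy of a formal exchange: the acetoxymethyl member's reaction forwards, the 3-fluorophenyl member's backwards. The shifts from B3LYP/def2-SVP to B3LYP-D3(BJ)/def2-SVP are +0.6 kcal/mol (the 3-fluorophenyl member) and +0.4 kcal/mol (the acetoxymethyl member); the difference reads -1.6 kcal/mol at B3LYP/def2-SVP and -1.8 kcal/mol at B3LYP-D3(BJ)/def2-SVP and so changes by 0.2 kcal/mol. In this class, where 130 pairs of 95 reactions are counted, the median shift of a reaction energy is 0.3 kcal/mol in size, the median change of a difference 0.2 kcal/mol; eight in ten differences change by 0.5 kcal/mol or less; for the 83 pairs that can be ranked at B3LYP/def2-SVP, the ranking at B3LYP-D3(BJ)/def2-SVP is the same in 78, reversed in none and too close to call in 5; this pair is one of the pairs counted for the class. If a further pair from the class is to be judged, the difference at B3LYP/def2-SVP is kept as the estimate at B3LYP-D3(BJ)/def2-SVP, with 0.5 kcal/mol either way covering eight cases out of ten; the ranking is kept in 78 of 83 ranked pairs; one reaction energy alone shifts by 0.3 kcal/mol in the median, more than the 0.2 kcal/mol of a difference but short of double; the counts compare one setting with the other and give no verdict on either level. This pair: a change of 0.2 kcal/mol in the difference, within the 0.5 kcal/mol that covers eight pairs in ten; at B3LYP/def2-SVP as at B3LYP-D3(BJ)/def2-SVP, the lower reaction energy belongs to the acetoxymethyl member.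

How often such an estimate holds was counted on some computed cases of the class; for further cases it may hold less often.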